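`C[C@H:1](O)[CH:2](O)[OH:3]`

Reacting atoms first. C1 carries a methyl group, a hydroxyl group and one hydrogen, and it is drawn as a stereocentre. C2, its neighbour, carries two hydroxyl groups and one hydrogen; one of those hydroxyl groups is O3 with its hydrogen H3. The whole reactant is a chain of three carbons bearing three hydroxyl groups, and the step as drawn is `C[C@H:1](O)[CH:2](O)[OH:3]>>O[CH:2]=[O:3].C[CH2:1]O`. A class means here the same pattern of bonds that form, break or change their order, between the same elements; its members are steps of two public data sets, computed anew.

Both carbons of the bond at the centre of this step carry oxygen: one oxygen on C1, two on C2. One neutral molecule goes in and two neutral molecules come out, with no other partner drawn on either side. The named atoms tell the changes. H3 starts on O3 and ends on C1, two atoms along the chain of labels, with C2 lying between them: C1-H3 forms and O3-H3 breaks. The carbon chain is cut between the labelled carbons: C2-C1 breaks. C2-O3 rises to a double bond. At the saddle point the reacting atoms C1, C2, O3 and H3 form a ring of four atoms. The methyl group and the hydroxyl group on C1 take no part in the list of changing bonds, and neither do the second hydroxyl group and the hydrogen on C2.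

What is new in the products: C2 now bears a double bond to O3, in formic acid, `[O:3]=[CH:2]O`. C1 now bears a second hydrogen, the former H3, in ethanol, `CCO`, and is no longer drawn as a stereocentre.

Both barriers are electronic energies in the gas phase, counted from the minimum at the reactant end of the path, on geometries from B3LYP-D3(BJ)/def2-SVP. From B3LYP/def2-SVP to B3LYP-D3(BJ)/def2-SVP this step's barrier goes from 80.3 kcal/mol to 80.5 kcal/mol: by +0.2 kcal/mol. In its class, 194 steps computed alike, the same change comes to 0.0 kcal/mol in the median and to between -0.4 kcal/mol and +0.4 kcal/mol in eight of ten: this step lies inside that span. The class's median move, 0.0 kcal/mol, is small: what counts on a next step of this class computed alike is the allowance: the barrier at B3LYP/def2-SVP with the median added came within 0.4 kcal/mol of the barrier at B3LYP-D3(BJ)/def2-SVP in eight of ten or more of these steps. For this step the sum is 80.3 kcal/mol and the barrier at B3LYP-D3(BJ)/def2-SVP 80.5 kcal/mol: 0.2 kcal/mol apart, within the allowance; with nothing added the two barriers lie 0.2 kcal/mol apart; this step is one of the 194 steps counted.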